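`C1CCC(/[CH:8]=[CH:1]\[CH2:4][O:6][CH:3]=[CH2:5])C1`

Two bonds carry the step: C5-C8 forms and O6-C4 breaks. In the reactant `C1CCC(/[CH:8]=[CH:1]\[CH2:4][O:6][CH:3]=[CH2:5])C1` the atoms C5, C3, O6, C4, C1 and C8 stand in an open chain. C5 is the methylene end of the vinyl ether, C3 its other carbon, O6 the ether oxygen, C4 the methylene group bound to that oxygen, and C1 and C8 the two carbons of the alkene; C8 also bears the cyclopentyl ring. Joining the two ends of this chain while cutting it in the middle moves both double bonds by one place. C3-O6 rises to a double bond and C5-C3 drops to a single bond, which turns the vinyl ether into an aldehyde. C4-C1 rises to a double bond and C1-C8 drops to a single bond, which leaves a terminal vinyl group on C8. The product is `C1CCC([C@H:8]([CH2:5][CH:3]=[O:6])[CH:1]=[CH2:4])C1`, and C8 has become a stereocentre that holds the cyclopentyl ring, the vinyl group and the chain to the aldehyde. At the saddle point the reacting atoms form a ring of six atoms with a chair shape. The geometries of the saddle point and of the minima on both sides were optimised at B3LYP-D3(BJ)/def2-SVP, and every other level enters as a single point on those structures.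

What remains open is an energy. How high is the barrier of this step, and how does its value depend on the level that evaluates it? A convention comes before any value: the level is B3LYP-D3(BJ)/def2-SVP in the gas phase and the energies are given in electronic energy, unless something else is named; a barrier is counted from the reactant at its lowest located minimum. The shifts are taken from the level of the geometries, one level after the other. As the calculation finds, in electronic energy in the gas phase, the change from B3LYP-D3(BJ)/def2-SVP to ωB97M-V/def2-TZVP//B3LYP-D3(BJ)/def2-SVP raises the barrier, counted from the reactant at its lowest located minimum, by 5.4 kcal/mol. For the remaining level, in electronic energy in the gas phase, the change from B3LYP-D3(BJ)/def2-SVP to ωB97X-D/def2-TZVP//B3LYP-D3(BJ)/def2-SVP raises the barrier, counted from the reactant at its lowest located minimum, by 5.8 kcal/mol. The barriers themselves stand in the same order of levels: keeping the structures of the saddle point and of the minima on both sides as B3LYP-D3(BJ)/def2-SVP gave them, the barrier in electronic energy above the reactant at its lowest located minimum in the gas phase is 27.5 kcal/mol at B3LYP-D3(BJ)/def2-SVP, 32.9 kcal/mol at ωB97M-V/def2-TZVP and 33.4 kcal/mol at ωB97X-D/def2-TZVP.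

How does the energy of the aldehyde stand against that of the vinyl ether? The geometry's own level yields a reaction energy of -16.1 kcal/mol in electronic energy between the separate, relaxed molecules of the two sides at B3LYP-D3(BJ)/def2-SVP in the gas phase. The single points that come next have a reaction energy of -17.0 kcal/mol in electronic energy between the separate, relaxed molecules of the two sides at ωB97M-V/def2-TZVP//B3LYP-D3(BJ)/def2-SVP in the gas phase. The other set of single points comes to a reaction energy of -17.0 kcal/mol in electronic energy between the separate, relaxed molecules of the two sides at ωB97X-D/def2-TZVP//B3LYP-D3(BJ)/def2-SVP in the gas phase.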